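Bonds to make and break in `CC(C)C[CH2:9][CH2:1][Se@@:6](C)=[O:4]>>CC(C)C[CH:9]=[CH2:1].C[Se:6][OH:4]`: H9-O4 forms, H9-C9 and C1-Se6 break, C9-C1 rises to a double bond, and Se6-O4 drops to a single bond. As drawn, from left to right, this step is a selenoxide syn elimination.

Left side, one molecule: `CC(C)CCC[Se@@](C)=O`. Right side, two molecules: `C=CCC(C)C` and `C[Se]O`. Neither side carries a formal charge on any atom as drawn.

Start at selenium. Se6 bears three groups: a methyl group, O4 through a double bond, and the carbon chain through C1. The drawing also gives Se6 a defined configuration. C1 is a methylene carbon, bonded to Se6 and C9. C9 is a methylene carbon too, bonded to C1, to an isobutyl group and to two hydrogens. H9 is the name for the reacting one of those two.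

Five named atoms take part: H9, C9, C1, Se6 and O4. Read along the bonds of the reactant, they make an open chain: H9 on C9, C9 on C1, C1 on Se6, Se6 on O4. The new bond H9-O4 joins the two ends of that chain, and the chain is cut at H9-C9 and at C1-Se6.

The spectators are easy to list. The methyl group stays on Se6, the isobutyl group stays on C9, and the two hydrogens on C1 stay where they are.

New in the products: a terminal double bond C9-C1, with C1 a methylene end and C9 bearing the isobutyl group and one hydrogen; and, on the selenium fragment, O4 bearing the former H9, with O4 bonded to Se6.

Both barriers count from the reactant at its lowest located minimum, at B3LYP-D3(BJ)/def2-SVP in the gas phase, with geometries and harmonic frequencies of that level; in this class one molecule passes through the saddle point. Zero-point energy is what a molecule's vibrations keep at absolute zero; a barrier takes in its change from starting point to saddle point. A correction of -3.7 kcal/mol leads from 18.7 kcal/mol in electronic energy to 15.0 kcal/mol with zero-point energy. Over 69 counted reactions of the class: a median of -3.6 kcal/mol, -3.9 kcal/mol to -3.3 kcal/mol for four in five. Taking 3.6 kcal/mol off the electronic barrier of each of these reactions gave the one with zero-point energy to within 0.3 kcal/mol in at least four cases in five: the margin to keep. For this reaction the median correction gives 15.1 kcal/mol, the computed barrier 15.0 kcal/mol: a gap of 0.1 kcal/mol, inside the margin. On the same geometries the more reliable ωB97M-V/def2-TZVP gives this step an electronic barrier of 26.4 kcal/mol.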